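`CC[N+:7]([CH-:9][CH:8]=[CH2:3])=[CH2:5]`

An ethyl group sits on the nitrogen N7, a bare methylene end makes up C5, and a vinyl group stands on C9, in the reaction `CC[N+:7]([CH-:9][CH:8]=[CH2:3])=[CH2:5]>>CC[N:7]1[CH:9]=[CH:8][CH2:3][CH2:5]1`. As drawn, from left to right, this step is a 1,5-electrocyclisation of a C-vinyl azomethine ylide.

The reactant is an open chain, and its backbone runs C5, N7, C9, C8, C3, five atoms in a row. The ethyl group on N7 is the one substituent in the molecule; every other position on the backbone carries hydrogen. The two ends, C5 and C3, bear two hydrogens each, and the two inner carbons, C9 and C8, bear one hydrogen each. As drawn, the backbone has two double bonds, one between N7 and C5 and one between C8 and C3, with C9 standing between them. The formal charges sit on neighbouring atoms, plus on N7 and minus on C9, so the molecule as a whole is neutral.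

The two ends of the row are the atoms that join. C5-C3 forms, and it is the one new bond of the step; no bond breaks. N7-C5 drops to a single bond, C8-C3 drops to a single bond, and C9-C8 rises to a double bond. The ethyl group stays on the nitrogen throughout, and each carbon of the backbone keeps its hydrogens.

The product is a five-membered ring of one nitrogen and four carbons, with no formal charges. Its one double bond lies between C9 and C8, next to the nitrogen, and C5 and C3 are now its two neighbouring methylene carbons.

Counted from the reactant at its lowest located minimum: electronic energies, gas phase, geometries from B3LYP-D3(BJ)/def2-SVP throughout. This step's barrier reads 11.7 kcal/mol at B3LYP-D3(BJ)/def2-SVP and 12.4 kcal/mol at B3LYP-D3(BJ)/def2-TZVP, a move by +0.7 kcal/mol. Eight of ten of the 49 steps of its class computed alike show a move between +0.3 kcal/mol and +1.0 kcal/mol, with a median of +0.5 kcal/mol: this step lies inside that span. A small median move, +0.5 kcal/mol: what counts on a next step of this class computed alike is the allowance, 0.5 kcal/mol around the barrier at B3LYP-D3(BJ)/def2-SVP with the median added: it held in eight of ten or more of these steps. For this step too the sum came within the allowance: 12.2 kcal/mol, 0.2 kcal/mol from its barrier at B3LYP-D3(BJ)/def2-TZVP; without the median added the miss is 0.7 kcal/mol; this step is one of the 49 steps counted.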